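`CC(C)/[C:4](C)=[S+:5]/[O-:1].C[C:9]#[C:2]Br`

How can one and the same saddle point be quoted with several different barriers?

Let us start with the ring of five reacting atoms in which the bonds change, C4, S5, O1, C2 and C9, and read it off the reaction as drawn: `CC(C)/[C:4](C)=[S+:5]/[O-:1].C[C:9]#[C:2]Br>>CC(C)[C@@:4]1(C)[S:5][O:1][C:2](Br)=[C:9]1C`. As drawn, from left to right, this step is a 1,3-dipolar cycloaddition of a sulfine (a thiocarbonyl oxide) to an alkyne. The three-atom unit C4, S5, O1 meets the two ends of the triple bond, C9 and C2. Two bonds form, C4-C9 and O1-C2. C4-S5 drops to a single bond, and C9-C2 drops to a double bond. The formal charges on S5 and O1 are gone from the drawn product. The bromine stays on C2 and the methyl group on C9, while C4 keeps its methyl and isopropyl groups.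

Now to your question. A barrier is a difference between two energies, so it has a top and a bottom, and each of them has to be defined. How high is the saddle point above the molecules that go in? From which starting point is that height counted? What happens to the number when the level of theory changes on the same structures, and what happens when a solvent continuum is added?

We need a convention before any number means anything. Unless something else is named, an energy here is an electronic energy at ωB97M-V/def2-TZVP on geometries from B3LYP-D3(BJ)/def2-SVP in the gas phase, and a barrier is counted from the separated molecules. On that convention, the step has a barrier in electronic energy above the separated molecules at ωB97M-V/def2-TZVP//B3LYP-D3(BJ)/def2-SVP in the gas phase that comes to 27.3 kcal/mol.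

Now move the bottom end. The same saddle point then carries a barrier in electronic energy above the complex of the two partners at ωB97M-V/def2-TZVP//B3LYP-D3(BJ)/def2-SVP in the gas phase that comes to 29.8 kcal/mol. How far apart do the two zeros lie at the level that produced the structures? Counted from the complex of the two partners the barrier in electronic energy at B3LYP-D3(BJ)/def2-SVP in the gas phase is 4.4 kcal/mol higher than counted from the separated molecules. Keep basis-set superposition in mind: with a double-zeta basis, partners that sit close use each other's basis functions, so the complex and the saddle point both come out a few kcal/mol too low relative to the separated molecules.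

Next, leave the bottom end alone and hold the structures still, so that only the method of computing the energy changes. Keeping the structures of the saddle point and of the minima on both sides as B3LYP-D3(BJ)/def2-SVP gave them, the barrier in electronic energy above the separated molecules in the gas phase is 17.6 kcal/mol at B3LYP-D3(BJ)/def2-SVP, 20.3 kcal/mol at M06-2X/6-31G(d), 28.2 kcal/mol at M06-2X/def2-TZVP, 23.3 kcal/mol at ωB97X-D/def2-SVP and 27.3 kcal/mol at ωB97M-V/def2-TZVP. Each of these can also be set beside the level that produced the structures. In electronic energy in the gas phase, the change from B3LYP-D3(BJ)/def2-SVP to M06-2X/6-31G(d)//B3LYP-D3(BJ)/def2-SVP raises the barrier, counted from the separated molecules, by 2.7 kcal/mol. Next, in electronic energy in the gas phase, the change from B3LYP-D3(BJ)/def2-SVP to M06-2X/def2-TZVP//B3LYP-D3(BJ)/def2-SVP raises the barrier, counted from the separated molecules, by 10.7 kcal/mol. And in electronic energy in the gas phase, the change from B3LYP-D3(BJ)/def2-SVP to ωB97X-D/def2-SVP//B3LYP-D3(BJ)/def2-SVP raises the barrier, counted from the separated molecules, by 5.8 kcal/mol.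

The last variation is the surroundings, with two continuum models for each of two solvents. Going from the gas phase to a conductor-like polarizable continuum model of acetonitrile at B3LYP-D3(BJ)/def2-SVP, in electronic energy, raises the barrier, counted from the separated molecules, by 2.1 kcal/mol, and going from the gas phase to the SMD (solvation model based on density) continuum model of acetonitrile at B3LYP-D3(BJ)/def2-SVP, in electronic energy, raises the barrier, counted from the separated molecules, by 1.8 kcal/mol. For the other solvent, going from the gas phase to a conductor-like polarizable continuum model of toluene at B3LYP-D3(BJ)/def2-SVP, in electronic energy, raises the barrier, counted from the separated molecules, by 1.2 kcal/mol, and going from the gas phase to the SMD (solvation model based on density) continuum model of toluene at B3LYP-D3(BJ)/def2-SVP, in electronic energy, raises the barrier, counted from the separated molecules, by 1.7 kcal/mol.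

Where does the step lead? It ends in a -48.8 kcal/mol reaction energy in electronic energy between the minima at the two ends of the path at ωB97M-V/def2-TZVP//B3LYP-D3(BJ)/def2-SVP in the gas phase. It also shows a -56.9 kcal/mol reaction energy in electronic energy between the minima at the two ends of the path at B3LYP-D3(BJ)/def2-SVP in the gas phase.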